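Start with the groups beside the turning bond, first in `c1[c:3]([F:9])[c:6]([n:1]c(c1-c1c2c(c(OC)ccc2)ncc1C(OCC)=O)OC)-[c:4]1[cH:7]ccc[c:2]1[O:8]C`, compound P, then in `c1c[c:17]([c:10]([cH:19]c1Cl)-[c:13]1[c:14]([F:16])c2c(c[c:18]1[Cl:12])c(ncn2)N1CCN(CC1)C(=O)c1ccco1)[O:15]C`, compound Q. Next to the axis of compound P, C3 bears a fluorine, N1 is bare, C2 bears a methoxy group and C7 bears a hydrogen. Next to the axis of compound Q, C17 bears a methoxy group, C19 bears a hydrogen, C18 bears a chlorine and C14 bears a fluorine. The neural network potential OrbMol v2 yielded the energies and structures.

What do the two share at that bond? Each axis links a carbon of a benzene ring to a carbon of a second six-membered aromatic ring, and in each molecule the benzene ring offers a methoxy group on one flank and a hydrogen on the other. In each the step is a biaryl-type turn through the plane. What sets them apart there is the partner ring. In compound P it is a pyridine ring, with N1 bonded directly to C6. In compound Q it is the all-carbon ring of a fused pair, with a halogen atom on each flank.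

Now bring each ring through the plane of its partner. Which atoms meet in compound P? At the top C3 of compound P faces C7 and N1 faces C2. How far must the ring travel? The twist about C6-C4 of compound P is about 55° at the outset, 1° at the top and about 60° at the finish. The torsion angle C3-C6-C4-C2 of compound P is 180° at the top. How near do the flanking atoms come? At the top, where C3 of compound P meets C7, F9···H7 is down to 1.99 Å; at the top, where N1 of compound P meets C2, N1···O8 is down to 2.58 Å. What does the axis do? C6-C4 of compound P is 1.48 Å at the outset, 1.49 Å at the top and 1.48 Å at the finish. And the angle beside it? The angle C3-C6-C4 of compound P moves from 122° through 126° at the top to 122°.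

Run compound Q through the same questions. Who faces whom? At the top C17 of compound Q faces C14 and C19 faces C18. How far does it turn? At the top the twist of one ring against the other of compound Q comes to 4°; it is about 70° at the outset and about 65° at the finish. At the top the torsion angle C17-C10-C13-C18 of compound Q comes to -178°. And the nearest contacts? Where C17 of compound Q passes C14, the nearest approach is O15···F16 at 2.35 Å; at the top, where C19 of compound Q meets C18, H19···Cl12 is down to 2.25 Å. What happens at the axis? C10-C13 of compound Q is 1.48 Å at the outset, 1.51 Å at the top and 1.49 Å at the finish. At the top the angle C10-C13-C14 of compound Q comes to 127°; it is 120° at the outset and 120° at the finish.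

Now for the energies. Barriers count from the starting form, as gas-phase electronic energy. The computation returns a climb of 6.7 kcal/mol to the saddle point for compound P and a 26.3 kcal/mol barrier for compound Q. One starting conformer of each molecule was followed. What of the ends of each path? The end of compound P lies at 0.5 kcal/mol against the start, which counts as level. The end minus the start of compound Q is 0.1 kcal/mol, too little to call one the lower. You have now followed each ring past the atoms named above, by one route. One transition state was computed per molecule, and others may exist. Both molecules went through the same calculation. The potential imitates ωB97M-V with def2-TZVPD. Look back at the drawings before you set the two numbers side by side: compound P carries a quinoline ring with an ethyl ester and a methoxy group, and compound Q carries a quinazoline ring with a piperazine ring capped by a furan carbonyl group. These molecules differ in more than the groups next to the axis. Which molecule, then, has the taller climb? Compound Q has the higher barrier, 19.6 kcal/mol above that of compound P.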